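`O=C[C@H]1C[C@H:2]2[N:9]=[N:7][C@@H:4]1[CH:8]=[N:6]2`

Take the reactant as drawn and look at what sits around the reacting atoms. C4 has the imine carbon C8 on one side and the ring carbon with the formyl group on the other. C2 has the imine nitrogen N6 on one side and the ring's methylene group on the other. Between these two carbons runs a bridge of two nitrogens, N7 double-bonded to N9. Here is the step as drawn: `O=C[C@H]1C[C@H:2]2[N:9]=[N:7][C@@H:4]1[CH:8]=[N:6]2>>O=C[C@H]1C[CH:2]=[N:6][CH:8]=[CH:4]1.[N:7]#[N:9]`. The step drawn here, read from left to right, is a retro-Diels-Alder loss of dinitrogen from the bicyclic adduct of an azine and an alkene. Which bonds go? C4-N7 breaks and N9-C2 breaks, and N7 and N9 leave as dinitrogen. In the ring you can also read off that C4-C8 rises to a double bond, C2-N6 rises to a double bond and N6-C8 drops to a single bond, while in the departing bridge N7-N9 rises to a triple bond.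

What might you guess from the drawing alone? The forecaster reasoned that the stability of dinitrogen and the conjugation gained in the ring would help the loss along. It judged that the barrier should lie below that of a comparable extrusion giving an unconjugated ring. The forecaster expected one passage over a single transition state. The forecaster argued that a developing center at C4 would be stabilized through the carbon-nitrogen double bond. C4-N7 should then lengthen ahead of N9-C2, with both breaking within one stage. The forecaster judged that the exothermic reaction and the change in geometry should make the transition state central.

Now walk along the path. The level is B3LYP-D3(BJ)/def2-SVP in the gas phase and the energies are given in electronic energy, unless something else is named; a barrier is counted from the minimum at the reactant end of the path. The bond orders are of Wiberg's kind, in the IAO basis and the charges are IAO charges. Keep your eye on C4-N7 and N9-C2, the two bonds that break. 4% into the stretch of the path in which the bonds change, the electronic energy at B3LYP-D3(BJ)/def2-SVP in the gas phase stands at 2.0 kcal/mol above the minimum at the reactant end of the path; C4-N7 is 1.62 Å long (bond order 0.84), N9-C2 is 1.57 Å long (0.86).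

Where does the transition state lie? The transition state comes at 27% of the stretch of the path in which the bonds change. The blind forecast that the transition state would be central does not hold: judged by how far the bond changes have come at the transition state, 38% on average (under 40% early, over 60% late), the transition state is early; the per cent of the stretch says where it lies on the way, which is another measure.

And how high is the pass? The calculation gives a barrier in electronic energy above the minimum at the reactant end of the path at ωB97M-V/def2-TZVP//B3LYP-D3(BJ)/def2-SVP in the gas phase that comes to 10.8 kcal/mol. Beside it stands a barrier in electronic energy above the minimum at the reactant end of the path at B3LYP-D3(BJ)/def2-SVP in the gas phase that comes to 7.3 kcal/mol. The blind forecast of 28.0 kcal/mol for the barrier in electronic energy above the minimum at the reactant end of the path at B3LYP-D3(BJ)/def2-SVP in the gas phase was 20.7 kcal/mol too high.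

Do C4-N7 and N9-C2 change together or one after the other? C4-N7 reaches half of its change at 33% of the stretch of the path in which the bonds change, and N9-C2 reaches half of its change at 37% of that stretch. The blind forecast that C4-N7 would change before N9-C2 along the path stays open: the calculation does not settle it.

How many stages does the path run in? The forecast that the path would run in one stage holds: the path runs in one stage.

Now go on along the path and read C4-N7 and N9-C2 once more. 74% into the stretch of the path in which the bonds change, the electronic energy at B3LYP-D3(BJ)/def2-SVP in the gas phase stands at 13.3 kcal/mol below the minimum at the reactant end of the path; C4-N7 is 2.32 Å long (bond order 0.11), N9-C2 is 2.25 Å long (0.12). The point at 74% of that stretch is not the path's end: its energy stands 21.1 kcal/mol above the minimum at the product end of the path. For the whole step you have a -34.4 kcal/mol reaction energy in electronic energy between the minima at the two ends of the path at B3LYP-D3(BJ)/def2-SVP in the gas phase.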